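The difluoromethyl member: `C/[N+:1]([O-:3])=[CH:6]/C1CC1.FC(F)C[C:7]#[CH:9]>>C[N:1]1[O:3][CH:9]=[C:7](CC(F)F)[C@H:6]1C1CC1`

The fluoro member: `C/[N+:1]([O-:3])=[CH:6]/C1CC1.FC[C:7]#[CH:9]>>C[N:1]1[O:3][CH:9]=[C:7](CF)[C@@H:6]1C1CC1`

Each of the two reactions drawn here, read from left to right, is a 1,3-dipolar cycloaddition of a nitrone to an alkyne.

One change separates the two: on the alkyne's methylene carbon, the difluoromethyl member carries a difluoromethyl group where the fluoro member carries a fluorine atom. That methylene is bonded to C7, an atom that gains a bond; the changed group is one carbon removed from it. Everything else is shared. In the nitrone, N1 has a methyl group, a single bond to the formally negative O3 and a double bond to C6, and C6 has one hydrogen and a cyclopropyl ring. The alkyne is terminal: C9 has the hydrogen, C7 the methylene. In both members two bonds form, C6-C7 and O3-C9. C6-N1 drops to a single bond and C7-C9 drops to a double bond. Nothing is drawn as breaking. Each product is a neutral five-membered ring running N1, O3, C9, C7, C6, with the methyl group on N1 and the cyclopropyl ring on C6. The side chain on C7 is a 2,2-difluoroethyl group in the difluoromethyl member and a fluoromethyl group in the fluoro member.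

Gaps of 1.0 kcal/mol or less are left uncalled; the numbers compared are barriers at B3LYP-D3(BJ)/def2-SVP in the gas phase; either member's barrier starts from the separated molecules; both kinds of energy rest on the geometries computed at B3LYP-D3(BJ)/def2-SVP, and the harmonic frequencies are computed there too; the free energies are for 298.15 K, each molecule taken as an ideal gas at 1 atm; at the saddle point the two molecules move as one: of two molecules' translation and rotation only one molecule's is left, and the free energy counts that loss where the electronic energy does not.

The barriers in electronic energy are 7.7 kcal/mol for the difluoromethyl member and 3.8 kcal/mol for the fluoro member; the fluoro member's is the lower by 3.9 kcal/mol.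

The difluoromethyl member's barrier stands at 22.3 kcal/mol and the fluoro member's at 18.6 kcal/mol in free energy: the two lie 3.7 kcal/mol apart, and the fluoro member has the lower barrier.

Going from electronic energy to free energy, the barrier of the difluoromethyl member moves by +14.6 kcal/mol, that of the fluoro member by +14.8 kcal/mol; the gap between the two, counted as the fluoro member's barrier less the difluoromethyl member's, changes from -3.9 kcal/mol to -3.7 kcal/mol, by 0.2 kcal/mol.

For the 264 pairs counted in this class, which 272 reactions make up, the median size of a barrier's move is 13.4 kcal/mol, that of a gap's move 0.5 kcal/mol; 0.9 kcal/mol or less is the move of eight gaps in ten; where the gap is called in electronic energy, in 181 pairs, the order holds in free energy in 162, turns in none and is too close to call in 19; this pair is one of those counted.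

For a further pair of this class, the gap in free energy is estimated as the gap in electronic energy, plus or minus 0.9 kcal/mol in eight cases of ten; a single barrier is another matter: its median move, 13.4 kcal/mol, is at least twice the gap's, 0.5 kcal/mol; the 0.9 kcal/mol comes from the spread of the gaps' moves and says nothing of the error of the harmonic treatment.

Worked on this pair: a move of 0.2 kcal/mol, within the allowance of 0.9 kcal/mol; and the order stands: the lower barrier is the fluoro member's in electronic energy and in free energy.

How often such an estimate holds was counted on some computed cases of the class; for further cases it may hold less often.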